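Student: What would one predict for this ring closure from the drawn structures alone, and how high does the barrier come out?

The forecaster thought at once of a cycloaddition in one act, with no intermediate. Before I retell the rest, let me fix the names: partner A is `N#C[C:9]#[N+:3][O-:6]`, which bears N3, O6 and C9, and partner B is `[CH2:4]=[C:2](OC(C)=O)C(=O)OC`, which bears C2 and C4. The whole reaction reads `N#C[C:9]#[N+:3][O-:6].COC(=O)[C:2](OC(C)=O)=[CH2:4]>>COC(=O)[C@:2]1(OC(C)=O)[O:6][N:3]=[C:9](C#N)[CH2:4]1`. From the drawing, C9-C4 forms and O6-C2 forms, and these new bonds close a ring of five atoms in the product `COC(=O)[C@@:2]1(OC(C)=O)[CH2:4][C:9](C#N)=[N:3][O:6]1`. C4 is a methylene end. C2 carries both the acetoxy group and the ester group. C9 carries the cyano group.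

Now the reasoning. The forecaster reasoned that the cyano group pulls electron density from one partner and that the ester group pulls density from the other. It reasoned that the occupied orbital of the three-atom partner would meet the empty orbital of the alkene. That empty orbital was thought to have its largest lobe on the methylene carbon. The forecaster expected the carbon-carbon contact to be the tighter one at the saddle point, and it expected the carbon-oxygen contact to stay long. The forecaster judged the orbital match of the two partners to be imperfect. It assumed that the cyano-bearing partner would need little bending to reach the saddle point. It also assumed that the two groups on the alkene carbon would add little to the cost. The forecaster therefore expected a low barrier with both new bonds still long, and it pictured a saddle point close to the starting molecules.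

Let us go through the calculation in the same sequence, geometry to begin with. The reacting atoms form a ring of five atoms at the saddle point, with the carbonyl group of the methyl ester s-cis to the reacting double bond, and the optimised structure has a single imaginary frequency of 416i cm-1. Within that ring the carbon-carbon contact shows a C9-C4 distance of 2.17 Å at the transition state. On this length, the forecast of 2.15 Å for C9-C4 is 0.02 Å shorter than the calculated value and counts as a hit. The carbon-oxygen contact shows an O6-C2 distance of 2.48 Å. The forecast of 2.55 Å for O6-C2 is 0.07 Å longer than the calculated value and counts as a hit. For scale, the finished ring has a C9-C4 distance of 1.50 Å at the product end of the path and an O6-C2 distance of 1.45 Å.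

Next comes the question of how the electrons have moved by that point. A word on definitions: the charges are IAO charges and the bond orders are of Wiberg's kind, in the IAO basis, at B3LYP-D3(BJ)/def2-SVP. In these terms C9-C4 stands at 30% of its change in bond order at the transition state, and O6-C2 stands at 16% of its change in bond order. Over both bonds, the two forming bonds have made 23% of their change in bond order on average. Where the saddle point lies on the path: the blind forecast that the transition state would be early holds: this is an early transition state.

You may also ask what the bending of each partner costs, and for that we need energies. The convention is this: energies are given in electronic energy at ωB97X-D/def2-TZVP//B3LYP-D3(BJ)/def2-SVP in the gas phase, unless something else is named, and a barrier is counted from the separated molecules. At the level of the geometry, the 17.7 kcal/mol of electronic energy to distort partner A, the 5.7 kcal/mol of electronic energy to distort partner B and the electronic interaction energy of -16.6 kcal/mol between them add up to the barrier of 6.8 kcal/mol in electronic energy above the separated molecules at B3LYP-D3(BJ)/def2-SVP in the gas phase. Between the two costs, the electronic distortion energy of partner A at B3LYP-D3(BJ)/def2-SVP in the gas phase, 17.7 kcal/mol, is larger than that of partner B, 5.7 kcal/mol. At this level, distorting the cyano-bearing partner costs more than the forecaster's guess of little bending suggested.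

Then the energy of the whole step. The product side lies at a -48.4 kcal/mol reaction energy in electronic energy between the separate, relaxed molecules of the two sides at ωB97X-D/def2-TZVP//B3LYP-D3(BJ)/def2-SVP in the gas phase.

That leaves the height you asked about. The climb to the saddle point comes out as a barrier of 13.3 kcal/mol in electronic energy above the separated molecules at ωB97X-D/def2-TZVP//B3LYP-D3(BJ)/def2-SVP in the gas phase. As for the height, the blind forecast of 11.5 kcal/mol for the barrier in electronic energy above the separated molecules at ωB97X-D/def2-TZVP//B3LYP-D3(BJ)/def2-SVP in the gas phase lies 1.8 kcal/mol under the calculated value and counts as a hit.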